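Read as drawn, the step `C[C:2](C)=[CH:1]/[C:5](O)=[N:9]\O>>C[C:2]1(C)[N:9](O)[C:5](O)=[CH:1]1` carries two methyl groups on C2, one hydrogen on C1, a hydroxyl group on C5 and another hydroxyl group on N9. Steps of two public data sets, computed anew, with the same pattern of forming, breaking and order-changing bonds between the same elements make up its class.

What is the starting molecule? The reactant `C[C:2](C)=[CH:1]/[C:5](O)=[N:9]\O` is an open chain with a stretch of four atoms running C2, C1, C5, N9. Two double bonds lie in that stretch, C2-C1 and C5-N9, and the single bond C5-C1 links them. C2 and N9 stand at the two ends of the stretch and share no bond. Neither end carries a hydrogen, and neither drawn structure has a formal charge.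

Which bonds change? One bond forms, no bond breaks, and three bonds change order. C2-N9 forms between the two ends. C2-C1 drops to a single bond. C5-N9 drops to a single bond. C5-C1 rises to a double bond. The carbon-oxygen bond, the nitrogen-oxygen bond and the bonds to the methyl groups stay as drawn.

What do the reacting atoms make at the saddle point? There C2, C1, C5 and N9 form a ring of four atoms.

What is new in the product? The product `C[C:2]1(C)[CH:1]=[C:5](O)[N:9]1O` holds a four-membered ring of three carbon atoms and one nitrogen atom. In that ring C2 now bears its two methyl groups beside two ring bonds, N9 bears its hydroxyl group beside two ring bonds, and the one ring double bond joins C5, with its hydroxyl group, to C1, with its hydrogen.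

The geometries come from B3LYP-D3(BJ)/def2-SVP; the barriers, electronic energies in the gas phase, count from the minimum at the reactant end of the path. Between M06-2X/def2-TZVP and ωB97M-V/def2-TZVP this step's barrier moves by -2.7 kcal/mol: from 66.9 kcal/mol to 64.2 kcal/mol. Its class, 261 steps computed alike, has a median of -1.6 kcal/mol for that change, with eight of ten from -2.2 kcal/mol to -1.2 kcal/mol: this step lies under the lower end of that span. In eight of ten or more of these steps the class's median, added to the barrier at M06-2X/def2-TZVP, gave the barrier at ωB97M-V/def2-TZVP to within 0.6 kcal/mol: on a next step of the class computed alike allow for that much. For this step the sum is 65.3 kcal/mol and the barrier at ωB97M-V/def2-TZVP 64.2 kcal/mol: 1.1 kcal/mol apart, outside the allowance; taken as it is, the barrier at M06-2X/def2-TZVP misses that at ωB97M-V/def2-TZVP by 2.7 kcal/mol; this step is one of the 261 steps counted.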